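On seeing `[H]/N=[CH:8]\[CH:4](C)C/[CH:9]=[N:2]\O>>[H]/N=[CH:8]\[N:2](O)[CH:9]1C[CH:4]1C` the forecaster thought of a skeletal migration that no charge or radical centre would stabilise.

What does the drawing itself fix? In the reactant C4 carries the methyl group and is joined to the imine carbon C8 and to a methylene carbon. That methylene carbon leads on to C9, whose double bond runs to N2, the nitrogen with the hydroxyl group. On the way to the product C4-C9 forms, C8-N2 forms, C4-C8 breaks, and C9-N2 drops to a single bond. C4, C9 and the methylene carbon make a three-membered ring in the product.

The forecaster reasoned that the imine carbon would have to pass over the carbon-nitrogen double bond while C4-C8 was still partly intact. The forecaster judged that the methyl on C4 and the hydroxyl on N2 would leave that difficulty essentially unchanged. It thought the migration intrinsically difficult, and it guessed a barrier on those grounds. The forecaster argued that a strong carbon-carbon bond would be exchanged for a weaker carbon-nitrogen bond plus the new ring, so the step should be uphill. The forecaster inferred that an uphill step should have a transition state resembling the product. It expected C4-C8 to be stretched and C8-N2 to be short already. It concluded that the transition state would be late.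

What has to be known, then? How many stages does the path have? The path has a single stage, and the saddle point has a single imaginary frequency of 805i cm-1. At that saddle point the reacting atoms form a ring of four atoms.

Any height needs its terms stated: energies are given in electronic energy at ωB97M-V/def2-TZVP//B3LYP-D3(BJ)/def2-SVP in the gas phase, unless something else is named, and a barrier is counted from the minimum at the reactant end of the path. How high is the climb? As computed, keeping the structures of the saddle point and of the minima on both sides as B3LYP-D3(BJ)/def2-SVP gave them, the barrier in electronic energy above the minimum at the reactant end of the path in the gas phase is 93.6 kcal/mol at B3LYP-D3(BJ)/def2-SVP, 93.8 kcal/mol at M06-2X/def2-TZVP and 96.4 kcal/mol at ωB97M-V/def2-TZVP. The blind forecast of 52.0 kcal/mol for the barrier in electronic energy above the minimum at the reactant end of the path at ωB97M-V/def2-TZVP//B3LYP-D3(BJ)/def2-SVP in the gas phase was 44.4 kcal/mol too low. And how do the two ends of the path compare? The calculation has a 14.4 kcal/mol reaction energy in electronic energy between the minima at the two ends of the path at ωB97M-V/def2-TZVP//B3LYP-D3(BJ)/def2-SVP in the gas phase.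

The geometry of the saddle point comes next, and the breaking bond deserves the first look. A breaking bond is judged from where it began, and the optimised structures give a C4-C8 distance of 1.52 Å at the reactant end of the path and a C4-C8 distance of 2.19 Å at the transition state. The forecast of 2.20 Å for C4-C8 was 0.01 Å too long, which counts as a hit. The forming bond to nitrogen needs the opposite reference, its final length. The path supplies a C8-N2 distance of 1.38 Å at the product end of the path and a C8-N2 distance of 1.90 Å at the transition state. The forecast of 2.00 Å for C8-N2 was 0.10 Å too long, which counts as a hit. That leaves the ring closure, where the calculation has a C4-C9 distance of 1.52 Å at the product end of the path and a C4-C9 distance of 1.95 Å at the transition state.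

A distance is still only a distance; what has to be known next is how much bond each one carries. The yardstick is plain: bond orders are Wiberg bond orders in the IAO basis and charges are IAO charges, at B3LYP-D3(BJ)/def2-SVP. At the saddle point the calculation finds a C4-C8 bond order of 0.32 at the transition state, a C4-C9 bond order of 0.32 and a C8-N2 bond order of 0.40. The bond order of C4-C9 at the transition state, 0.32, is smaller than that of C8-N2, 0.40. The fourth changing bond shows a C9-N2 bond order of 1.24 at the transition state.

Has charge moved among the four atoms of the ring? The imine carbon starts with a charge of 0.05 e on C8 at the reactant end of the path and comes to a charge of 0.13 e on C8 at the transition state. The nitrogen has a charge of -0.10 e on N2 at the reactant end of the path, then a charge of -0.19 e on N2 at the transition state. The carbon with the methyl group has a charge of -0.11 e on C4 at the reactant end of the path, then a charge of -0.17 e on C4 at the transition state. The remaining ring atom has a charge of -0.02 e on C9 at the reactant end of the path, then a charge of 0.08 e on C9 at the transition state.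

Which bonds does the motion across the saddle point involve? C8-N2 makes up 49% of the stretching of the three forming and breaking bonds in the imaginary mode, while C4-C8 makes up 33% of the stretching of the three forming and breaking bonds in the imaginary mode, and C4-C9 makes up 19% of the stretching of the three forming and breaking bonds in the imaginary mode.

How far has each bond come? C4-C8 stands at 68% of its change in bond order at the transition state, C4-C9 stands at 34% of its change in bond order, and C8-N2 stands at 35% of its change in bond order. C4-C8 is further along than C4-C9 at the transition state, and at the transition state, C8-N2 is less advanced than C4-C8. C8-N2 and C4-C9 are about equally far along at the transition state. The three forming and breaking bonds have made 46% of their change in bond order on average at the transition state. The calculation assigns a synchronicity of 0.76 at the transition state. The blind forecast that the transition state would be late does not hold: this is a central transition state.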